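You have the view the forecaster had: the structures, the bonds that change, the level, the medium and what was asked. What it lacked was any number from the calculation. Here is the step: `C/[N:4]=[CH:3]/[CH:8]=[CH:1]\[O:6][C:2](=O)c1ccc([N+](=O)[O-])cc1>>C[N:4](/[CH:3]=[CH:8]\[CH:1]=[O:6])[C:2](=O)c1ccc([N+](=O)[O-])cc1`. The step drawn here, read from left to right, is a 1,5-shift of an acyl group from oxygen to nitrogen.

Read the chain from the left. N4 carries a methyl group and is doubly bonded to C3, C3 is joined to C8, C8 is doubly bonded to C1, C1 is joined to O6, and O6 carries C2. C2 is a carbonyl carbon, and its aryl ring bears a nitro group in the para position.

What has to happen? N4-C2 forms and O6-C2 breaks. Along the chain, N4-C3 drops to a single bond, C3-C8 rises to a double bond, C8-C1 drops to a single bond and C1-O6 rises to a double bond.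

What would you reason from that? The forecaster reasoned that the nitro group would make C2 more electrophilic. It reasoned that O6 would leave well stabilised in a conjugated aldehyde. The forecaster expected an amide product considerably more stable than the enol ester. The forecaster inferred a figure for the barrier from that exothermic step and that activated carbon. And the bonds at the top of the climb? The forecaster pictured N4-C2 as partly made and O6-C2 as stretched, and it guessed a length for each. The forecaster concluded that the geometry would resemble neither side and that the transition state would be central.

Now turn to the computed path. The calculation locates a transition state with a single imaginary frequency of 288i cm-1. Which bond carries the motion? N4-C2 makes up 83% of the stretching of the two forming and breaking bonds in the imaginary mode, and O6-C2 makes up 17% of the stretching of the two forming and breaking bonds in the imaginary mode.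

How far apart do N4 and C2 stand? The optimised path has N4-C2 at 1.42 Å at the product end of the path and N4-C2 at 1.84 Å at the transition state. The forecast of 1.90 Å for N4-C2 is 0.06 Å longer than the calculated value and counts as a hit.

Take the other partner in the exchange. Its path starts from O6-C2 at 1.38 Å at the reactant end of the path and reaches O6-C2 at 1.52 Å at the transition state. The forecast of 1.72 Å for O6-C2 is 0.20 Å longer than the calculated value.

Lengths are one measure, and you can also ask about electrons shared. Bond orders are Wiberg bond orders in the IAO basis and charges are IAO charges, at B3LYP-D3(BJ)/def2-SVP. The two bonds in the exchange show an N4-C2 bond order of 0.47 at the transition state and an O6-C2 bond order of 0.72. Along the chain you find a C3-C8 bond order of 1.22 and a C1-O6 bond order of 1.23. The remaining two chain bonds show an N4-C3 bond order of 1.66 and a C8-C1 bond order of 1.58.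

How far have the two main bonds come? N4-C2 has covered 43% of the way to its product bond order, and O6-C2 has covered 28% of the way to its product bond order. On average the two forming and breaking bonds stand at 35% of their change in bond order. The blind forecast that the transition state would be central does not hold: this is an early transition state.

What about the atoms themselves? The nitrogen shows a charge of -0.27 e on N4 at the reactant end of the path and a charge of -0.17 e on N4 at the transition state. For the oxygen you read a charge of -0.32 e on O6 at the reactant end of the path and a charge of -0.34 e on O6 at the transition state. The carbonyl carbon has a charge of 0.53 e on C2 at the reactant end of the path and a charge of 0.50 e on C2 at the transition state.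

That leaves the energies. Energies are given in electronic energy at ωB97M-V/def2-TZVP//B3LYP-D3(BJ)/def2-SVP in the gas phase, unless something else is named, and a barrier is counted from the reactant at its lowest located minimum. Between the two ends of the step stands a reaction energy of -3.6 kcal/mol in electronic energy between the separate, relaxed molecules of the two sides at ωB97M-V/def2-TZVP//B3LYP-D3(BJ)/def2-SVP in the gas phase.

What does a surrounding continuum do? Going from the gas phase to the SMD (solvation model based on density) continuum model of toluene at B3LYP-D3(BJ)/def2-SVP, in electronic energy, lowers the barrier, counted from the reactant at its lowest located minimum, by 1.9 kcal/mol. Going from the gas phase to the SMD (solvation model based on density) continuum model of acetonitrile at B3LYP-D3(BJ)/def2-SVP, in electronic energy, lowers the barrier, counted from the reactant at its lowest located minimum, by 2.8 kcal/mol.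

And how high is the barrier itself? Keeping the structures of the saddle point and of the minima on both sides as B3LYP-D3(BJ)/def2-SVP gave them, the barrier in electronic energy above the reactant at its lowest located minimum in the gas phase is 11.0 kcal/mol at B3LYP-D3(BJ)/def2-SVP, 12.4 kcal/mol at M06-2X/6-311+G(d,p), 12.1 kcal/mol at ωB97X-D/6-311+G(d,p), 13.5 kcal/mol at ωB97X-D/def2-TZVP and 12.7 kcal/mol at ωB97M-V/def2-TZVP. The blind forecast of 25.0 kcal/mol for the barrier in electronic energy above the reactant at its lowest located minimum at ωB97M-V/def2-TZVP//B3LYP-D3(BJ)/def2-SVP in the gas phase lies 12.3 kcal/mol over the calculated value.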